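In `C=[C:3]1C[C@@:1]1(O)/[CH:8]=[NH+:4]\[CH-:2]C>>C=[C:3]1C[C:1](O)=[CH:8][NH:4][CH:2]1C`, C2-C3 forms and C1-C3 breaks. What changes in this step is this: a carbon-carbon bond forms, a carbon-carbon bond breaks, a carbon-carbon single bond becomes a double bond and a carbon-nitrogen double bond becomes a single bond; the class of this step holds steps that start from one molecule, taken from a public data set and computed anew, that share one pattern of such changes with it. The class takes in which changing bonds share an atom and leaves out all else in a structure; in size the members go up to 9 non-hydrogen atoms. The reactant is built on a three-membered carbon ring: one ring carbon carries an exocyclic methylene group, a second carries a hydroxyl group, and the third is a plain methylene carbon. C3 is the ring carbon with the exocyclic double bond. C1 is the ring carbon with the hydroxyl group, and it also carries the open chain, which starts at C8, a carbon with one hydrogen. C8 stands in a double bond to N4, which bears one hydrogen and the positive charge. N4 is singly bonded to C2, which bears the negative charge, one hydrogen and a methyl group. The molecule as a whole is neutral, with its two charges on neighbouring atoms. The three-membered ring opens, and C1-C8 rises to a double bond. The product is an uncharged six-membered ring with one nitrogen in it. There C1 bears its hydroxyl group on the new double bond to C8, and N4 is a neutral nitrogen with one hydrogen. Geometries from B3LYP-D3(BJ)/def2-SVP; on them electronic energies in the gas phase, barriers from the minimum at the reactant end of the path. This step's barrier reads 17.0 kcal/mol at B3LYP-D3(BJ)/def2-SVP and 16.8 kcal/mol at ωB97M-V/def2-TZVP, a move by -0.2 kcal/mol. That move has a median of +0.7 kcal/mol in its class (38 steps computed alike) and runs from -3.6 kcal/mol to +3.0 kcal/mol in eight of ten: this step lies inside that span. A median move of +0.7 kcal/mol is less than the scatter around it: the allowance counts for more than the median; for a next step computed alike expect the barrier at ωB97M-V/def2-TZVP within 4.3 kcal/mol of its barrier at B3LYP-D3(BJ)/def2-SVP plus the class's median: in the class itself that held for eight of ten or more of the steps. Taken as it is, this step's barrier at B3LYP-D3(BJ)/def2-SVP misses the one at ωB97M-V/def2-TZVP by 0.2 kcal/mol; the sum with the median, 17.7 kcal/mol, is 0.9 kcal/mol off, within the allowance; here the barrier at B3LYP-D3(BJ)/def2-SVP taken as it is lies nearer than the sum. This step is itself among the 38 steps counted.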